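Let us put `[H]/N=[C:3](/N)[N+:8](O)(C=C)[O-:4]` on the board and read it slowly. N8 carries four things: the oxide oxygen O4, a hydroxyl group, a vinyl group, and C3. N8 has the formal positive charge and O4 the formal negative one. C3 is the carbon of an amidine unit, with an imine nitrogen double bonded to it and an amino group beside that.

Now the other side, `[H]/N=[C:3](/N)[O:4][N:8](O)C=C`. C3 sits on O4, and O4 is the link between C3 and N8. The hydroxyl and vinyl groups remain on N8, the amidine unit keeps both of its nitrogens, and the formal charges are gone. As drawn, C3-O4 forms and N8-C3 breaks. The amidine carbon moves from nitrogen to the neighbouring oxygen, and at the saddle point the reacting atoms C3, O4 and N8 form a ring of three atoms.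

The saddle point and the minima on both sides of it are optimised at B3LYP-D3(BJ)/def2-SVP in the gas phase. All other levels are single points on those structures. We have two questions for the board. How high is the climb for this shift? And how much does that number move when we change the level and keep the structures?

We need a convention, and we state it once: unless something else is named, an energy here is an electronic energy at B3LYP-D3(BJ)/def2-SVP in the gas phase, and a barrier is counted from the minimum at the reactant end of the path.

We take the shifts ahead of the barriers, and we go through the levels in the order of their names. We begin with the level that keeps the small basis set: set against B3LYP-D3(BJ)/def2-SVP, B3LYP/def2-SVP//B3LYP-D3(BJ)/def2-SVP moves the barrier, counted from the minimum at the reactant end of the path, by 0.6 kcal/mol, which counts as about the same, both in electronic energy in the gas phase.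

Next we go to the triple-zeta single points, one at a time. For this shift of the amidine carbon, set against B3LYP-D3(BJ)/def2-SVP, M06-2X/def2-TZVP//B3LYP-D3(BJ)/def2-SVP moves the barrier, counted from the minimum at the reactant end of the path, by 0.7 kcal/mol, which counts as about the same, both in electronic energy in the gas phase.

For the remaining level, set against B3LYP-D3(BJ)/def2-SVP, ωB97M-V/def2-TZVP//B3LYP-D3(BJ)/def2-SVP moves the barrier, counted from the minimum at the reactant end of the path, by 0.6 kcal/mol, which counts as about the same, both in electronic energy in the gas phase.

Now the barriers, in the same order. At the geometry's own level the calculation gives a 27.1 kcal/mol barrier in electronic energy above the minimum at the reactant end of the path at B3LYP-D3(BJ)/def2-SVP in the gas phase.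

On the same optimised structures we then have a 26.6 kcal/mol barrier in electronic energy above the minimum at the reactant end of the path at B3LYP/def2-SVP//B3LYP-D3(BJ)/def2-SVP in the gas phase.

The third entry for this saddle point is a 26.4 kcal/mol barrier in electronic energy above the minimum at the reactant end of the path at M06-2X/def2-TZVP//B3LYP-D3(BJ)/def2-SVP in the gas phase.

The fourth is a 26.5 kcal/mol barrier in electronic energy above the minimum at the reactant end of the path at ωB97M-V/def2-TZVP//B3LYP-D3(BJ)/def2-SVP in the gas phase.

What about the two ends of the path, where charged N8 and O4 give way to a neutral product? Computed between the two minima, we find a -13.3 kcal/mol reaction energy in electronic energy between the minima at the two ends of the path at B3LYP-D3(BJ)/def2-SVP in the gas phase.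

The next level yields a -15.1 kcal/mol reaction energy in electronic energy between the minima at the two ends of the path at B3LYP/def2-SVP//B3LYP-D3(BJ)/def2-SVP in the gas phase.

Then comes a -14.1 kcal/mol reaction energy in electronic energy between the minima at the two ends of the path at M06-2X/def2-TZVP//B3LYP-D3(BJ)/def2-SVP in the gas phase.

We close the column with a -13.6 kcal/mol reaction energy in electronic energy between the minima at the two ends of the path at ωB97M-V/def2-TZVP//B3LYP-D3(BJ)/def2-SVP in the gas phase.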